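Which bonds have to be made and which broken in `C[N-:5][N+:7]#[C:4]C(F)(F)F.CC[C:1]#[C:6]C>>CC[c:1]1[c:4](C(F)(F)F)[n:7][n:5](C)[c:6]1C`? As drawn, from left to right, this step is a 1,3-dipolar cycloaddition of a nitrile imine to an alkyne. Two bonds have to be made: C4-C1 and N5-C6. Does any link between atoms have to be broken outright? None does. N5 stays joined to N7, C4 stays joined to N7, and C1 stays joined to C6. What changes in the drawing? C4-N7 and C1-C6 are triple bonds on the left and ring bonds on the right.

Now the molecules. The nitrile imine has three reacting atoms in a row: N5, N7 and C4. N5 carries a methyl group and the formal negative charge. N7 stands in the middle, carries the formal positive charge and has no substituent. C4 carries the trifluoromethyl group. In the alkyne the reacting atoms are the two triple-bonded carbons: C1 carries an ethyl group and C6 a methyl group.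

Which end meets which? As drawn, C4 pairs with C1, and N5 pairs with C6.

What is new on the right? A five-membered ring runs through C1, C4, N7, N5 and C6, with its two nitrogens as neighbours, and the formal charges are gone. The trifluoromethyl group on C4 now has the ethyl group of C1 on the neighbouring ring atom, and the methyl group on N5 has the methyl group of C6 on the neighbouring ring atom.

Electronic energies in the gas phase, barriers from the separated molecules; both levels on geometries from B3LYP-D3(BJ)/def2-SVP. This step's barrier reads 5.0 kcal/mol at B3LYP-D3(BJ)/def2-SVP and 8.8 kcal/mol at B3LYP-D3(BJ)/def2-TZVP, a move by +3.8 kcal/mol. The 103 steps of its class computed alike show +2.5 kcal/mol in the median for that change, eight of ten between +2.0 kcal/mol and +3.6 kcal/mol: this step lies over the upper end of that span. Add the class's median to a barrier at B3LYP-D3(BJ)/def2-SVP: in eight of ten or more of these steps the sum lay within 1.1 kcal/mol of the barrier at B3LYP-D3(BJ)/def2-TZVP; on a next step of the class allow for as much. On this step itself 5.0 kcal/mol with the median added gives 7.5 kcal/mol, 1.3 kcal/mol from the 8.8 kcal/mol at B3LYP-D3(BJ)/def2-TZVP: outside that allowance.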